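A: Here is the reactant, `CC1(C)OC(=O)C1(C)O`, with labels `C[C:9]1(O)[C:2](=O)[O:7][C:6]1(C)C`. On seeing it, the forecaster thought of a four-membered ring that should split into two fragments, `CC(C)=C(C)O` and `O=C=O`.

B: Read the ring for me.

A: Its four atoms are C9, C2, O7 and C6. C9 bears a methyl group and a hydroxyl group, C6 bears two methyl groups, and C2 bears the carbonyl oxygen. C9-C2 breaks and C6-O7 breaks. C9-C6 rises to a double bond, and C2-O7 rises to a double bond.

B: How did the forecaster weigh the two breaking bonds?

A: The forecaster reasoned that C6-O7 would be heavily stretched at the saddle point. It reasoned that positive charge would build on C6 and that the leaving fragment would take on carboxylate character. C9-C2 was expected to be only moderately lengthened.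

B: And the height of the barrier?

A: The forecaster argued that the two methyl groups make C6 a tertiary centre that should stabilise the developing charge and bring the barrier down. It thought that the hydroxyl group on C9 would pull inductively against C6, and that it would also stabilise the emerging double bond. The forecaster judged that charge separation without solvent should be costly.

B: What about the look of the transition state?

A: The forecaster pictured one bond largely broken and the other slightly extended. Averaged over both, it expected a transition state in the middle between the two sides.

The RGD1 data set gives the saddle point and the energies: electronic energies at B3LYP-D3/TZVP in the gas phase, each side as the set optimised it, each molecule on its own. Ours, on the set's geometries, are the bond orders (Wiberg, IAO basis) and the IAO charges, at B3LYP-D3(BJ)/def2-SVP. The set assigned the saddle point to this reaction with a trained classifier, and it reports no path followed from it at a DFT level.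

B: Take the lactone carbon-carbon bond to begin with.

A: The optimised saddle point, a ring of four reacting atoms, has C9-C2 at 1.69 Å at the transition state. For this bond, the forecast of 1.70 Å for C9-C2 is 0.01 Å longer than the calculated value and counts as a hit.

B: Now the carbon-oxygen bond.

A: The same structure shows C6-O7 at 2.26 Å. The forecast of 2.15 Å for C6-O7 is 0.11 Å shorter than the calculated value and counts as a hit.

B: How do the bond orders look there?

A: In the calculation, the bond order of C6-O7 at the transition state, 0.16, is smaller than that of C9-C2, 0.66. The two bonds that gain order show a C9-C6 bond order of 1.12 at the transition state and a C2-O7 bond order of 1.48.

B: How far has each breaking bond come?

A: Expressed as shares: C9-C2 has made 26% of its change in bond order, and C6-O7 has made 82% of its change in bond order. Over the pair, the two breaking bonds have made 54% of their change in bond order on average. As to where the saddle point sits, the blind forecast that the transition state would be central holds: this is a central transition state.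

B: Then the energies. What does the other direction cost?

A: The back reaction has a reverse barrier of 42.0 kcal/mol above the separate products. The two sides differ by a reaction energy that comes to -14.3 kcal/mol.

B: And the forward direction?

A: The data set's energies give a 27.7 kcal/mol barrier above the reactant. On that height, the blind forecast of 36.0 kcal/mol for the barrier lies 8.3 kcal/mol over the calculated value.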